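Begin with what the forecaster could see. It had the two drawn structures, the list of bonds that change, the level of theory and the medium. What could it not see? It had no energy, no length and no charge from the calculation, so everything it said came from the drawings alone.

Let us look at those drawings. Partner A is `[cH:7]1[cH:11][n:4][n:6][cH:1][n:10]1`, which bears C1, N4, N6, C7, N10 and C11, and partner B is `[CH2:3]=[C:8](C)NC(C)=O`, which bears C3 and C8. The ring of partner A has six atoms, running C1, N6, N4, C11, C7, N10 and back to C1. So C1 stands between two nitrogens, and C11 has N4 on one side and C7 on the other. Partner B has one carbon-carbon double bond, C3-C8, with C3 as its methylene end, and C8 carries a methyl group and the acetamido group. Two bonds form, C11-C3 and C1-C8. C3-C8 drops to a single bond, while N4-N6 and C7-N10 each rise to a double bond. The product is a bridged bicycle in which C1 and C11 are linked through N6 and N4, through N10 and C7, and through C8 and C3.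

What would you make of that? The forecaster pictured partner A as an electron-poor diene and partner B as a polarised dienophile. It argued that the acetamido group would push electron density from C8 onto C3. The forecaster expected C11-C3 to be advanced at the transition state because C3 would carry the largest orbital coefficient of partner B. The forecaster expected C1-C8 to lag because electron density on C8 would be drained toward C3. It judged that each forming bond would have its own length, with C1-C8 the longer one. The forecaster judged the barrier from two things, a good electron-poor diene and a reasonable donor group. With one bond advanced and the other barely begun, the forecaster concluded that the transition state would be central.

Now turn to the calculation and walk along its path. The path runs in one stage. The optimised saddle point has C11-C3 measuring 1.95 Å at the transition state. The forecast of 2.05 Å for C11-C3 was 0.10 Å too long, which counts as a hit. And the other forming bond? The same structure shows C1-C8 measuring 2.39 Å. The forecast of 2.60 Å for C1-C8 was 0.21 Å too long. For scale, look at the adduct, which has C11-C3 measuring 1.56 Å at the product end of the path and C1-C8 measuring 1.58 Å.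

Lengths are one measure, and you need a second one. For that, by bond order is meant the Wiberg bond order in the IAO basis, by charge the IAO charge. How far have the two bonds come? The saddle point carries a bond order of 0.52 for C11-C3 at the transition state and a bond order of 0.26 for C1-C8. C11-C3 has covered 55% of the way to its product bond order, and C1-C8 has covered 28% of the way to its product bond order. On average the two forming bonds stand at 42% of their change in bond order. The blind forecast that the transition state would be central holds: the saddle point is central.

Does charge move between the partners? Yes: partner A has taken up 0.19 e of charge at the transition state, and partner B has given up 0.19 e of charge at the transition state.

Now for the energies: energies are given in electronic energy at B3LYP-D3(BJ)/def2-SVP in the gas phase, unless something else is named, and a barrier is counted from the separated molecules. What does it cost to bend the partners into this shape? Partner A needs 24.1 kcal/mol of electronic energy to distort partner A into its transition-state shape at B3LYP-D3(BJ)/def2-SVP in the gas phase. Partner B needs 14.3 kcal/mol of electronic energy to distort partner B into its transition-state shape at B3LYP-D3(BJ)/def2-SVP in the gas phase. Set against these stands an electronic interaction energy of -22.4 kcal/mol between the two distorted partners at the transition state at B3LYP-D3(BJ)/def2-SVP in the gas phase. The step as a whole has a -11.8 kcal/mol reaction energy in electronic energy between the separate, relaxed molecules of the two sides at B3LYP-D3(BJ)/def2-SVP in the gas phase. And how high is the pass itself? The calculation arrives at a barrier of 15.9 kcal/mol in electronic energy above the separated molecules at B3LYP-D3(BJ)/def2-SVP in the gas phase. The blind forecast of 17.0 kcal/mol for the barrier in electronic energy above the separated molecules at B3LYP-D3(BJ)/def2-SVP in the gas phase was 1.1 kcal/mol too high, which counts as a hit. This step's reaction energy is better taken from ωB97M-V/def2-TZVP, which on the same geometries gives -17.3 kcal/mol. ωB97M-V/def2-TZVP also gives this step a barrier of 21.1 kcal/mol, though it may overshoot there.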